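`CCC(=O)[N-:2][N+:4](C)=[CH2:7].c1csc([C:9]#[CH:8])c1`

C7-C8 and N2-C9 are the two bonds to be made in `CCC(=O)[N-:2][N+:4](C)=[CH2:7].c1csc([C:9]#[CH:8])c1>>CCC(=O)[N:2]1[N:4](C)[CH2:7][CH:8]=[C:9]1c1cccs1`. As drawn, from left to right, this step is a 1,3-dipolar cycloaddition of an azomethine imine to an alkyne.

The first molecule, `[CH2:7]=[N+:4](C)[N-:2]C(=O)CC`, is an open chain in which N2 and N4 are directly bonded. N2 carries the formal negative charge and a propanoyl group, attached through its carbonyl carbon. N4 carries the formal positive charge and a methyl group, and a double bond joins it to C7, a methylene end with two hydrogens. The second molecule, `[CH:8]#[C:9]c1cccs1`, is a thiophene with an ethynyl group on the ring carbon next to sulfur. Its triple bond is C8-C9: C8 is the terminal carbon and bears one hydrogen, while C9 is attached to the thiophene ring.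

The product, `CCC(=O)[N:2]1[C:9](c2cccs2)=[CH:8][CH2:7][N:4]1C`, is a neutral molecule containing a five-membered ring of two adjacent nitrogens and three carbons. C7-C8 is the new bond at the methylene end, and it joins that carbon to the alkyne carbon with the hydrogen. N2-C9 is the new bond at the acylated nitrogen, and it joins that nitrogen to the alkyne carbon with the thiophene ring. No bond is lost outright. C7-N4 drops to a single bond, leaving C7 as a methylene group in the ring. C8-C9, triple in the alkyne, is the one double bond of the new ring. The formal charges on N2 and N4 are gone.

The energies are electronic, in the gas phase; each reaction energy is taken between the separate, relaxed molecules of the two sides; the geometries come from B3LYP-D3(BJ)/def2-SVP and stay the same at both levels. From M06-2X/def2-TZVP to ωB97M-V/def2-TZVP this step's reaction energy goes from -58.1 kcal/mol to -61.7 kcal/mol; that is a shift of -3.6 kcal/mol. In this class, with 137 steps counted, the shift has its median at -3.2 kcal/mol; -4.0 kcal/mol to -2.5 kcal/mol holds eight of ten; this step, one of those counted, lies inside that span. On a further step of the class, the estimate of the reaction energy at ωB97M-V/def2-TZVP is the value at M06-2X/def2-TZVP less 3.2 kcal/mol, allowing 0.8 kcal/mol, as far as that span reaches from the median; it is the shift's spread that the margin measures: how near either level comes to the true value is another matter. On this step: -58.1 kcal/mol less 3.2 kcal/mol gives -61.3 kcal/mol; the value computed at ωB97M-V/def2-TZVP is -61.7 kcal/mol; the difference, 0.4 kcal/mol, is inside the margin.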